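We change one thing on this board, and it sits on the diene: a fluoro group in `C=C/C=C/F`, a methylthio group in `C=C/C=C/SC`. The partner in both reactions is the same aldehyde, `O=Cc1cc(F)cc(F)c1`. Let us write the fluoro reaction out with its labels, and keep in mind that the methylthio reaction carries the same labels: `F/[CH:5]=[CH:1]/[CH:2]=[CH2:6].Fc1cc(F)cc([CH:3]=[O:9])c1>>Fc1cc(F)cc([C@H:3]2[C@@H:5](F)[CH:1]=[CH:2][CH2:6][O:9]2)c1`.

Now we read the drawing. Two bonds form: C5-C3 joins the end of the diene to the aldehyde carbon, and C6-O9 joins the other end of the diene to the aldehyde oxygen. C3-O9, C1-C5 and C2-C6 each drop to a single bond, and C1-C2 rises to a double bond. The product holds a ring of six atoms. The group we changed stands on C5, an atom that gains a bond, while C6 carries hydrogens alone.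

What does the swap do to the barrier? And what happens at each of the two new bonds, the one at the carbon bearing the group and the one at the opposite end?

The setting, unless another is named: electronic energy, ωB97M-V/def2-TZVP//B3LYP-D3(BJ)/def2-SVP, the gas phase, with a barrier measured from the separated molecules. From the methylthio member to the fluoro member the barrier in electronic energy above the separated molecules at ωB97M-V/def2-TZVP//B3LYP-D3(BJ)/def2-SVP in the gas phase goes up by 1.2 kcal/mol, from 23.3 kcal/mol to 24.5 kcal/mol.

Let us go to the saddle points. For each member the reacting atoms form a ring of six atoms at the transition state, with an endo shape. The group stands on C5. The bond to ask about now is C5-C3. C5-C3 at the transition state of the methylthio member, 2.32 Å, is longer than that bond at the transition state of the fluoro member, 2.09 Å. What about the bond at the opposite end of the diene, C6-O9? C6-O9 at the transition state of the fluoro member, 1.94 Å, is longer than that bond at the transition state of the methylthio member, 1.79 Å.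

Lengths are one measure, and bond orders give us another. Bond orders are Wiberg bond orders in the IAO basis, at B3LYP-D3(BJ)/def2-SVP. Which of the two new bonds has come further in each member? At the transition state of the methylthio member, C5-C3 is less advanced than C6-O9, while C6-O9 and C5-C3 are about equally far along at the transition state of the fluoro member. Now we put the two forming bonds on one scale: the mean share of their change in bond order that the two forming bonds have made at the transition state of the methylthio member, 44%, and that at the transition state of the fluoro member, 43%, are about the same. How evenly do they change? The synchronicity at the transition state of the fluoro member, 0.99, is larger than that at the transition state of the methylthio member, 0.75. Where along the path do we stand? The transition state is central in both members.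

Then we look at where the step ends. The reaction energy in electronic energy between the separate, relaxed molecules of the two sides at ωB97M-V/def2-TZVP//B3LYP-D3(BJ)/def2-SVP in the gas phase for the methylthio member, -21.9 kcal/mol, is higher than that for the fluoro member, -24.9 kcal/mol.

Let us also write the barriers at the level of the geometries on the board. The barrier in electronic energy above the separated molecules at B3LYP-D3(BJ)/def2-SVP in the gas phase for the methylthio member, 16.2 kcal/mol, is lower than that for the fluoro member, 18.9 kcal/mol.

Which distance at the transition state goes with the barrier in this pair?

In this pair the lower barrier in electronic energy above the separated molecules at ωB97M-V/def2-TZVP//B3LYP-D3(BJ)/def2-SVP in the gas phase goes with the shorter C6-O9 distance at the transition state.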